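`Clc1ccccc1[N:2]=[N+:1]=[N-:4].c1cc([C:8]#[CH:9])co1`

A: When a paper gives a barrier for a step like this one, how much does that number depend on the level of theory?

B: Let us begin with the molecules. One partner is an azide whose end atom N2 sits on a benzene ring, and that ring has a chlorine on the carbon next to the point of attachment. The other partner is a terminal alkyne: C8 carries a furan ring and C9 carries one hydrogen. The reaction as drawn is `Clc1ccccc1[N:2]=[N+:1]=[N-:4].c1cc([C:8]#[CH:9])co1>>Clc1ccccc1-[n:2]1[n:1][n:4][cH:9][c:8]1-c1ccoc1`. As drawn, from left to right, this step is a 1,3-dipolar cycloaddition of an azide to an alkyne. Two bonds form, N2-C8 and N4-C9. The product has a five-membered ring with three nitrogens in a row, and the two substituent rings stand on neighbouring atoms of that ring.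

Two questions are open. How high is the saddle point on the way to that ring? And how far does the number depend on the level that we use? The saddle point and the minima on both sides were optimised at B3LYP-D3(BJ)/def2-SVP, and each other level here is a single point on those geometries. Unless something else is named, barriers are counted from the separated molecules and given in electronic energy, in the gas phase, at B3LYP-D3(BJ)/def2-SVP.

Our starting figure is a barrier of 11.5 kcal/mol in electronic energy above the separated molecules at B3LYP-D3(BJ)/def2-SVP in the gas phase. The first single point keeps the geometry's functional and takes another basis set, and it brings a barrier of 14.6 kcal/mol in electronic energy above the separated molecules at B3LYP-D3(BJ)/def2-TZVP//B3LYP-D3(BJ)/def2-SVP in the gas phase. Another functional at that basis set brings a barrier of 14.0 kcal/mol in electronic energy above the separated molecules at PBE0-D3(BJ)/def2-TZVP//B3LYP-D3(BJ)/def2-SVP in the gas phase. A third gives a barrier of 20.5 kcal/mol in electronic energy above the separated molecules at M06-2X/def2-TZVP//B3LYP-D3(BJ)/def2-SVP in the gas phase. A fourth gives a barrier of 17.2 kcal/mol in electronic energy above the separated molecules at ωB97M-V/def2-TZVP//B3LYP-D3(BJ)/def2-SVP in the gas phase. The last single point takes a functional and a basis set of its own, and there the calculation has a barrier of 16.6 kcal/mol in electronic energy above the separated molecules at ωB97X-D/6-311+G(d,p)//B3LYP-D3(BJ)/def2-SVP in the gas phase.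

Now the far end of the path, in the same order. The geometry's own level has a reaction energy of -71.4 kcal/mol in electronic energy between the separate, relaxed molecules of the two sides at B3LYP-D3(BJ)/def2-SVP in the gas phase. The first single point has a reaction energy of -64.8 kcal/mol in electronic energy between the separate, relaxed molecules of the two sides at B3LYP-D3(BJ)/def2-TZVP//B3LYP-D3(BJ)/def2-SVP in the gas phase. Next comes a reaction energy of -75.1 kcal/mol in electronic energy between the separate, relaxed molecules of the two sides at PBE0-D3(BJ)/def2-TZVP//B3LYP-D3(BJ)/def2-SVP in the gas phase. After that stands a reaction energy of -68.7 kcal/mol in electronic energy between the separate, relaxed molecules of the two sides at M06-2X/def2-TZVP//B3LYP-D3(BJ)/def2-SVP in the gas phase. The fourth entry is a reaction energy of -73.5 kcal/mol in electronic energy between the separate, relaxed molecules of the two sides at ωB97M-V/def2-TZVP//B3LYP-D3(BJ)/def2-SVP in the gas phase. The last one is a reaction energy of -74.7 kcal/mol in electronic energy between the separate, relaxed molecules of the two sides at ωB97X-D/6-311+G(d,p)//B3LYP-D3(BJ)/def2-SVP in the gas phase.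

That brings us back to your question, so let us set each barrier against the geometry's own level. For the first single point, in electronic energy in the gas phase, the change from B3LYP-D3(BJ)/def2-SVP to B3LYP-D3(BJ)/def2-TZVP//B3LYP-D3(BJ)/def2-SVP raises the barrier, counted from the separated molecules, by 3.1 kcal/mol. For the second, in electronic energy in the gas phase, the change from B3LYP-D3(BJ)/def2-SVP to PBE0-D3(BJ)/def2-TZVP//B3LYP-D3(BJ)/def2-SVP raises the barrier, counted from the separated molecules, by 2.5 kcal/mol. For the third, in electronic energy in the gas phase, the change from B3LYP-D3(BJ)/def2-SVP to M06-2X/def2-TZVP//B3LYP-D3(BJ)/def2-SVP raises the barrier, counted from the separated molecules, by 9.0 kcal/mol. For the fourth, in electronic energy in the gas phase, the change from B3LYP-D3(BJ)/def2-SVP to ωB97M-V/def2-TZVP//B3LYP-D3(BJ)/def2-SVP raises the barrier, counted from the separated molecules, by 5.7 kcal/mol. And for the last, in electronic energy in the gas phase, the change from B3LYP-D3(BJ)/def2-SVP to ωB97X-D/6-311+G(d,p)//B3LYP-D3(BJ)/def2-SVP raises the barrier, counted from the separated molecules, by 5.1 kcal/mol.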